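In the nitrile oxide `O=[N+]([O-])c1cccc([C:5]#[N+:3][O-:8])c1`, the carbon C5 carries a benzene ring with a nitro group in the meta position and is joined by a triple bond to N3. N3 bears the formal positive charge and O8 the formal negative one. O8 is a terminal atom with no substituent. In the alkene `C[C:9](F)=[CH2:2]`, the double bond joins C9, which bears a methyl group and a fluorine, to C2, a bare methylene end.

The two ends of the nitrile oxide can meet the two ends of the alkene in two ways. The substituted carbon at oxygen path, `O=[N+]([O-])c1cccc([C:5]#[N+:3][O-:8])c1.C[C:9](F)=[CH2:2]>>C[C@:9]1(F)[O:8][N:3]=[C:5](c2cccc([N+](=O)[O-])c2)[CH2:2]1`, forms C5-C2 and O8-C9 and closes the five-membered ring of `C[C@@]1(F)CC(c2cccc([N+](=O)[O-])c2)=NO1`. The substituted carbon at carbon path, `O=[N+]([O-])c1cccc([C:5]#[N+:3][O-:8])c1.C[C:9](F)=[CH2:2]>>C[C@:9]1(F)[C:5](c2cccc([N+](=O)[O-])c2)=[N:3][O:8][CH2:2]1`, forms C5-C9 and O8-C2 and closes the five-membered ring of `C[C@@:9]1(F)[CH2:2][O:8][N:3]=[C:5]1c1cccc([N+](=O)[O-])c1`. Read around the ring, the atoms run C9, O8, N3, C5, C2 in one product and C9, C5, N3, O8, C2 in the other. On either path the double bond between C2 and C9 drops to a single bond. In both products C5 and N3 are joined by a double bond, C5 keeps its aryl ring, and C9 is a ring carbon bearing the methyl group and the fluorine.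

The forecaster reasoned that bringing C5 toward C9 would force the aryl ring against the methyl group and the fluorine, while the bare oxygen would slip past a substituted carbon more easily. The forecaster argued that the empty orbital of the nitrile oxide would be concentrated on C5 and that the filled orbital of the alkene would be polarised toward C2. That pairing would join C5 to C2 and would leave O8 to close onto C9. The forecaster expected that the substituted carbon at oxygen path would have the lower barrier and guessed a size for the gap between the two.

Energies are given in electronic energy at ωB97M-V/def2-TZVP//B3LYP-D3(BJ)/def2-SVP in the gas phase, unless something else is named, and a barrier is counted from the separated molecules. The blind forecast that the substituted carbon at oxygen path would have the lower barrier holds: the barrier in electronic energy above the separated molecules at ωB97M-V/def2-TZVP//B3LYP-D3(BJ)/def2-SVP in the gas phase on the substituted carbon at oxygen path, 13.7 kcal/mol, is lower than that on the substituted carbon at carbon path, 18.5 kcal/mol. On the size of the gap, the blind forecast of 4.0 kcal/mol for the gap by which the substituted carbon at oxygen path would lie below the other, both barriers taken in electronic energy above the separated molecules at ωB97M-V/def2-TZVP//B3LYP-D3(BJ)/def2-SVP in the gas phase, came out 0.8 kcal/mol too small, which counts as a hit.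

Both transition states hold the reacting atoms in a ring of five atoms. The calculation finds 2.23 Å for C5-C2 and 2.44 Å for O8-C9 at the transition state of the substituted carbon at oxygen path, and the optimised structure of the other path has 2.20 Å for C5-C9 and 2.25 Å for O8-C2 at the transition state of the substituted carbon at carbon path. As for position along the reaction coordinate, the transition state is early in both paths.

Setting the two barriers side by side, the barrier in electronic energy above the separated molecules at ωB97M-V/def2-TZVP//B3LYP-D3(BJ)/def2-SVP in the gas phase of the substituted carbon at carbon path lies 4.8 kcal/mol above that of the substituted carbon at oxygen path. With that gap in hand, the substituted carbon at oxygen path is favoured over the substituted carbon at carbon path, of the paths computed.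

What sets the two saddle points apart can now be asked bond by bond. For the measure of progress, the bond orders are of Wiberg's kind, in the IAO basis, at B3LYP-D3(BJ)/def2-SVP. Along the two paths, the mean share of their change in bond order that the two forming bonds have made at the transition state of the substituted carbon at oxygen path, 23%, is smaller than that at the transition state of the substituted carbon at carbon path, 30%. Within each transition state the two forming bonds can also be set against each other, and here the synchronicity at the transition state of the substituted carbon at carbon path, 0.93, is larger than that at the transition state of the substituted carbon at oxygen path, 0.75. Turning from the saddle points to the two ring products, the reaction energy in electronic energy between the separate, relaxed molecules of the two sides at ωB97M-V/def2-TZVP//B3LYP-D3(BJ)/def2-SVP in the gas phase on the substituted carbon at oxygen path, -59.6 kcal/mol, is lower than that on the substituted carbon at carbon path, -47.8 kcal/mol. One last pair of barriers comes from the method of the geometries, where the barrier in electronic energy above the separated molecules at B3LYP-D3(BJ)/def2-SVP in the gas phase on the substituted carbon at carbon path, 13.0 kcal/mol, is higher than that on the substituted carbon at oxygen path, 8.6 kcal/mol.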